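`CC[N+:9](=[CH2:8])[O-:2].C[C:3]#[CH:6]`

On the left, C8 is a methylene end bonded to N9, N9 bears an ethyl group, and O2 carries the formal negative charge. On the right, C3 bears a methyl group and C6 is the terminal alkyne carbon with its hydrogen. The step as drawn is `CC[N+:9](=[CH2:8])[O-:2].C[C:3]#[CH:6]>>CC[N:9]1[CH2:8][C:3](C)=[CH:6][O:2]1`.

As drawn, from left to right, this step is a 1,3-dipolar cycloaddition of a nitrone to an alkyne.

C8-C3 forms and O2-C6 forms, which closes a ring of five atoms: C8, C3, C6, O2 and N9. C8-N9 drops to a single bond, and C3-C6 goes from triple to double.

What barrier should this pairing of ends have? The forecaster reasoned that C6 would be the natural partner for C8. It argued that joining C8 to the methyl-bearing C3 would set the dipole ends against their electronic preference. It expected a barrier somewhat above that of an unactivated nitrone and alkyne.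

What energy should the step release? The forecaster reasoned that two new sigma bonds would replace two pi bonds, and it expected a strongly negative reaction energy. It judged that the new ring would cost little. It also thought that the trisubstituted ring double bond would add stabilisation.

How high is the barrier? Here, unless something else is named, an energy here is an electronic energy at ωB97M-V/def2-TZVP on geometries from B3LYP-D3(BJ)/def2-SVP in the gas phase, and a barrier is counted from the separated molecules. The calculation gives a barrier of 16.7 kcal/mol in electronic energy above the separated molecules at ωB97M-V/def2-TZVP//B3LYP-D3(BJ)/def2-SVP in the gas phase. The blind forecast of 19.0 kcal/mol for the barrier in electronic energy above the separated molecules at ωB97M-V/def2-TZVP//B3LYP-D3(BJ)/def2-SVP in the gas phase was 2.3 kcal/mol too high.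

What happens as the kind of energy changes? The first rung of the ladder is a barrier of 18.0 kcal/mol in electronic energy with zero-point energy above the separated molecules at ωB97M-V/def2-TZVP//B3LYP-D3(BJ)/def2-SVP in the gas phase.

The enthalpy of activation is the difference in enthalpy between the saddle point and its starting point, with vibrational, rotational and translational energy and the pressure-volume term included. For this step the calculation arrives at a barrier of 17.4 kcal/mol in enthalpy above the separated molecules at ωB97M-V/def2-TZVP//B3LYP-D3(BJ)/def2-SVP in the gas phase.

The next rung is a barrier of 29.1 kcal/mol in free energy (harmonic, 1 atm) above the separated molecules at ωB97M-V/def2-TZVP//B3LYP-D3(BJ)/def2-SVP in the gas phase. Its counterpart for the other standard state is a barrier of 27.2 kcal/mol in free energy (harmonic, 1 M) above the separated molecules at ωB97M-V/def2-TZVP//B3LYP-D3(BJ)/def2-SVP in the gas phase. With the low modes treated differently, the saddle point stands at a barrier of 29.4 kcal/mol in free energy (low modes after Grimme, 1 atm) above the separated molecules at ωB97M-V/def2-TZVP//B3LYP-D3(BJ)/def2-SVP in the gas phase. The final rung is a barrier of 27.5 kcal/mol in free energy (low modes after Grimme, 1 M) above the separated molecules at ωB97M-V/def2-TZVP//B3LYP-D3(BJ)/def2-SVP in the gas phase.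

What do other levels say about the same structures? On the geometries optimised at B3LYP-D3(BJ)/def2-SVP, the saddle point's and those of the minima on both sides, the barrier in electronic energy above the separated molecules in the gas phase comes to 12.0 kcal/mol at B3LYP-D3(BJ)/def2-SVP, 13.4 kcal/mol at M06-2X/6-31G(d), 17.6 kcal/mol at M06-2X/def2-TZVP, 18.3 kcal/mol at ωB97X-D/def2-TZVP and 16.7 kcal/mol at ωB97M-V/def2-TZVP. Taken one at a time, in electronic energy in the gas phase, the change from B3LYP-D3(BJ)/def2-SVP to M06-2X/6-31G(d)//B3LYP-D3(BJ)/def2-SVP raises the barrier, counted from the separated molecules, by 1.4 kcal/mol. Next, in electronic energy in the gas phase, the change from B3LYP-D3(BJ)/def2-SVP to M06-2X/def2-TZVP//B3LYP-D3(BJ)/def2-SVP raises the barrier, counted from the separated molecules, by 5.5 kcal/mol. Likewise, in electronic energy in the gas phase, the change from B3LYP-D3(BJ)/def2-SVP to ωB97X-D/def2-TZVP//B3LYP-D3(BJ)/def2-SVP raises the barrier, counted from the separated molecules, by 6.3 kcal/mol.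

What does a surrounding continuum do to this saddle point? Going from the gas phase to a conductor-like polarizable continuum model of toluene at B3LYP-D3(BJ)/def2-SVP, in electronic energy, raises the barrier, counted from the separated molecules, by 1.7 kcal/mol, and going from the gas phase to the SMD (solvation model based on density) continuum model of toluene at B3LYP-D3(BJ)/def2-SVP, in electronic energy, raises the barrier, counted from the separated molecules, by 1.4 kcal/mol. For the second solvent, going from the gas phase to a conductor-like polarizable continuum model of acetonitrile at B3LYP-D3(BJ)/def2-SVP, in electronic energy, raises the barrier, counted from the separated molecules, by 3.1 kcal/mol, and going from the gas phase to the SMD (solvation model based on density) continuum model of acetonitrile at B3LYP-D3(BJ)/def2-SVP, in electronic energy, raises the barrier, counted from the separated molecules, by 2.4 kcal/mol.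

Where does the step lead? The path ends at the ring `CCN1CC(C)=CO1`. The calculation finds a reaction energy of -43.8 kcal/mol in electronic energy between the minima at the two ends of the path at ωB97M-V/def2-TZVP//B3LYP-D3(BJ)/def2-SVP in the gas phase. Beside it stands a reaction energy of -42.2 kcal/mol in electronic energy between the minima at the two ends of the path at B3LYP-D3(BJ)/def2-SVP in the gas phase. The remaining figure is a reaction energy of -48.0 kcal/mol in electronic energy between the separate, relaxed molecules of the two sides at ωB97M-V/def2-TZVP//B3LYP-D3(BJ)/def2-SVP in the gas phase. The blind forecast of -44.0 kcal/mol for the reaction energy in electronic energy between the separate, relaxed molecules of the two sides at ωB97M-V/def2-TZVP//B3LYP-D3(BJ)/def2-SVP in the gas phase was 4.0 kcal/mol too high.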